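Two bonds have to break in `COCc1ccc(-[c:7]2[n:1][s:6][c:2](=O)[o:9]2)cc1>>COCc1ccc([C:7]#[N+:1][S-:6])cc1.O=[C:2]=[O:9]`: C7-O9 and S6-C2.

The step drawn here, read from left to right, is a loss of carbon dioxide from a 1,3,4-oxathiazol-2-one to a nitrile sulfide.

The reactant is a benzene ring with two groups para to each other: a methoxymethyl group on one side and a five-membered heterocycle on the other. That heterocycle holds two carbons, one nitrogen, one sulfur and one oxygen. C7 is the ring carbon that carries the benzene ring, and it is joined to N1 and O9. N1 is joined to S6, S6 to C2, and C2 to O9. C2 is a carbonyl carbon: beside its two ring neighbours it carries an oxygen outside the ring. The reactant as drawn has no formal charges.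

Two molecules stand on the product side. One is carbon dioxide, built from C2, O9 and the carbonyl oxygen, with C2 double-bonded to each oxygen. The other is the nitrile sulfide, in which the methoxymethyl-substituted benzene ring ends in a chain of C7, N1 and S6. The drawing of this chain has a formal positive charge on N1 and a formal negative charge on S6.

No bond on the product side joins two atoms that were unbonded in the reactant. The new feature is bond multiplicity: C7-N1, a ring bond in the reactant, is a triple bond in the nitrile sulfide, and C2-O9 rises to a double bond.

Reaction energies are differences between the separate, relaxed molecules of the two sides; electronic energies in the gas phase are used throughout; one set of geometries, optimised at B3LYP-D3(BJ)/def2-SVP, serves both levels.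

This step's reaction energy reads 9.7 kcal/mol at B3LYP/def2-SVP and 14.5 kcal/mol at B3LYP-D3(BJ)/def2-SVP: a shift of +4.8 kcal/mol.

Over 261 counted steps of this class, the shift has its median at +4.8 kcal/mol; +4.5 kcal/mol to +5.3 kcal/mol holds eight of ten; this step, one of those counted, lies inside that span.

On a further step of the class, the reaction energy at B3LYP-D3(BJ)/def2-SVP is estimated as the one at B3LYP/def2-SVP plus 4.8 kcal/mol; the margin is 0.5 kcal/mol (how far the span above reaches from its median); such a margin covers the move from one level to the other and says nothing of the error left at the second.

On this step 9.7 kcal/mol plus 4.8 kcal/mol gives 14.5 kcal/mol, which is the value computed at B3LYP-D3(BJ)/def2-SVP to the tenth.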